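The two molecules are `C[C:9]#[N+:5][O-:8]` and `CC(=O)/[CH:1]=[CH:6]/N(C)C`. In the first, C9 carries a methyl group and is joined to N5, which bears the formal positive charge beside the negatively charged O8. In the second, C1 carries an acetyl group and C6 a dimethylamino group.

What must happen to reach `CC(=O)[C@@H:1]1[O:8][N:5]=[C:9](C)[C@H:6]1N(C)C`? C9-C6 forms and O8-C1 forms, so a five-membered ring closes, with the acetyl and dimethylamino groups on neighbouring ring carbons. At the saddle point the reacting atoms form a ring of five atoms, with the acetyl carbonyl group s-cis to the reacting C1-C6 double bond.

How high should the climb be? The forecaster reasoned that the amino and acetyl groups polarise the alkene so that C9 would be better paired with C1. It thought that the orientation asked about could therefore not profit fully from that polarisation, so that the barrier should lie above that of the other orientation. For the reaction energy, the forecaster argued that trading pi bonds for two sigma bonds should release much energy. It expected the lost conjugation between amino and acetyl groups to take some of that back.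

One convention comes before any energy: what follows is electronic energy at ωB97M-V/def2-TZVP on geometries from B3LYP-D3(BJ)/def2-SVP in the gas phase wherever nothing else is named, with each barrier counted from the separated molecules. The saddle point then stands as an 18.9 kcal/mol barrier in electronic energy above the separated molecules at ωB97M-V/def2-TZVP//B3LYP-D3(BJ)/def2-SVP in the gas phase. The blind forecast of 16.0 kcal/mol for the barrier in electronic energy above the separated molecules at ωB97M-V/def2-TZVP//B3LYP-D3(BJ)/def2-SVP in the gas phase came out 2.9 kcal/mol too low. On the energy of the ring closure as a whole: the blind forecast of -38.0 kcal/mol for the reaction energy in electronic energy between the separate, relaxed molecules of the two sides at ωB97M-V/def2-TZVP//B3LYP-D3(BJ)/def2-SVP in the gas phase came out 0.1 kcal/mol too low, which counts as a hit.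

What becomes of this number in other kinds of energy? With vibrations in their ground state, going from electronic energy to electronic energy with zero-point energy at B3LYP-D3(BJ)/def2-SVP in the gas phase moves the barrier, counted from the separated molecules, by 0.7 kcal/mol, which counts as about the same. Likewise, going from electronic energy to enthalpy at B3LYP-D3(BJ)/def2-SVP in the gas phase moves the barrier, counted from the separated molecules, by 0.1 kcal/mol, which counts as about the same.

The free energy of activation is the difference in free energy between the saddle point and the starting molecules, holding thermal and entropic terms at a chosen temperature and standard state. For this step the calculation finds a 32.2 kcal/mol barrier in free energy (harmonic, 1 atm) above the separated molecules at ωB97M-V/def2-TZVP//B3LYP-D3(BJ)/def2-SVP in the gas phase. Treating the low modes otherwise yields a 32.5 kcal/mol barrier in free energy (low modes after Grimme, 1 atm) above the separated molecules at ωB97M-V/def2-TZVP//B3LYP-D3(BJ)/def2-SVP in the gas phase. Changing the standard state leaves a 30.3 kcal/mol barrier in free energy (harmonic, 1 M) above the separated molecules at ωB97M-V/def2-TZVP//B3LYP-D3(BJ)/def2-SVP in the gas phase.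

What do other levels make of the same geometries? Side by side, the barrier in electronic energy above the separated molecules in the gas phase, always with the saddle point and the minima on both sides as optimised at B3LYP-D3(BJ)/def2-SVP, comes to 15.0 kcal/mol at B3LYP-D3(BJ)/def2-SVP, 19.9 kcal/mol at M06-2X/6-311+G(d,p), 18.0 kcal/mol at M06-2X/6-31G(d), 15.1 kcal/mol at PBE0-D3(BJ)/def2-SVP and 18.9 kcal/mol at ωB97M-V/def2-TZVP. Against the geometry's own level, going from B3LYP-D3(BJ)/def2-SVP to M06-2X/6-311+G(d,p)//B3LYP-D3(BJ)/def2-SVP, in electronic energy in the gas phase, raises the barrier, counted from the separated molecules, by 4.9 kcal/mol. With the other basis, going from B3LYP-D3(BJ)/def2-SVP to M06-2X/6-31G(d)//B3LYP-D3(BJ)/def2-SVP, in electronic energy in the gas phase, raises the barrier, counted from the separated molecules, by 3.0 kcal/mol. Finally, going from B3LYP-D3(BJ)/def2-SVP to PBE0-D3(BJ)/def2-SVP//B3LYP-D3(BJ)/def2-SVP, in electronic energy in the gas phase, moves the barrier, counted from the separated molecules, by 0.1 kcal/mol, which counts as about the same.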